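`CO[C:5]1=[CH:1][C@H:4](c2ccccc2)[O:9][C:2](=O)[CH2:6]1>>CO[C:5](/[CH:1]=[CH:4]/c1ccccc1)=[CH2:6].O=[C:2]=[O:9]`

`O=[C:2]1[CH2:6][C:5](Cl)=[CH:1][C@H:4](c2ccccc2)[O:9]1>>O=[C:2]=[O:9].Cl[C:5](=[CH2:6])/[CH:1]=[CH:4]/c1ccccc1`

Taken from left to right as drawn, the one reaction is a retro-hetero-Diels-Alder loss of carbon dioxide from a 3,6-dihydro-2-pyranone to a diene and so is the other.

The methoxy member has a methoxy group on C5 where the chloro member has a chlorine atom, and this group is the one difference between the two structures. On the left-hand side of each reaction stands one molecule, a six-membered ring that holds one oxygen atom. In ring order the atoms are C5, C1, C4, O9, C2 and C6: C5 and C1 share a double bond, C4 bears a phenyl group, C2 is the carbonyl carbon of an ester group, and C6 is a methylene carbon. On the right-hand side stand two molecules: carbon dioxide, which holds C2 and O9, and an open-chain diene with C6, C5, C1 and C4 in a row, a methylene end at C6 and the phenyl group at C4. In both members, C6-C2 and C4-O9 are gone from the right-hand side. There, C6-C5, C1-C4 and O9-C2 are double bonds, all three drawn as single bonds on the left-hand side, and C5-C1 is a single bond. On the left-hand side the changed group stands on C5, an atom of both C5-C1 and C6-C5, and next to C6, whose bond to C2 is gone on the right-hand side. On the right-hand side it stands on C5 as well, the inner diene carbon, an atom of the double bond C6-C5.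

Right-hand side less left-hand side, taken between the separate, relaxed molecules of the two sides: that is either member's reaction energy; the reaction energies compared come from the single level B3LYP-D3(BJ)/def2-SVP, for the gas phase; two reaction energies within 1.0 kcal/mol of each other are too close to call; otherwise the more negative one is named as the lower; the structures of reactants and products were optimised once, at B3LYP-D3(BJ)/def2-SVP, and their harmonic frequencies come from that level too; in the free energies the temperature is 298.15 K and each molecule is an ideal gas at 1 atm; where one molecule becomes two, vibration is traded for the free motion of a further molecule, and the entropy so gained puts the reaction energy in free energy below the electronic one.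

The reaction energies in electronic energy are -1.7 kcal/mol (the methoxy member) and -3.4 kcal/mol (the chloro member); the chloro member's reaction energy is the lower of the two, by 1.7 kcal/mol.

In free energy, -16.5 kcal/mol is computed as the reaction energy of the methoxy member, -17.2 kcal/mol as that of the chloro member: too close to call, the difference being 0.7 kcal/mol.

The difference, the chloro member's reaction energy less the methoxy member's, is itself a reaction energy: that of a formal exchange, the chloro member's reaction run forwards and the methoxy member's run backwards.

Between electronic energy and free energy the shifts in reaction energy are -14.8 kcal/mol for the methoxy member, -13.8 kcal/mol for the chloro member; the difference reads -1.7 kcal/mol in electronic energy and -0.7 kcal/mol in free energy and so changes by 1.0 kcal/mol.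

Within the class (300 counted pairs from 247 reactions), the median shift of a reaction energy is 14.4 kcal/mol in size, the median change of a difference 0.5 kcal/mol; eight in ten differences change by 1.2 kcal/mol or less; of 215 pairs with a lower member in electronic energy, that member is still the lower in free energy in 176, the other one in 1, and the call is too close in 38; that count includes this pair.

For one more pair from the class, no correction is applied: the difference in electronic energy is taken over in free energy, and eight times out of ten that misses by 1.2 kcal/mol or less; the lower member stays the lower in 176 of 215 pairs that can be ranked; single reaction energies are shifted at least twice as much, 14.4 kcal/mol against 0.5 kcal/mol in the median; the counts compare one setting with the other and give no verdict on the harmonic treatment.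

The rule, applied to this pair, misses by 1.0 kcal/mol, within the 1.2 kcal/mol allowed; the chloro member lies lower in electronic energy, while in free energy no lower member can be named.

How often such an estimate holds was counted on some computed cases of the class; for further cases it may hold less often.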